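On seeing `C[C@@H:5]1[C:1](c2ccc(Br)cc2)=[CH:9][CH2:7][S:3]1(=O)=O>>C/[CH:5]=[C:1](/c1ccc(Br)cc1)[CH:9]=[CH2:7].O=[S:3]=O`, the forecaster thought of a ring that would give up its sulfur and both oxygens in one motion. As drawn, from left to right, this step is a cheletropic loss of sulfur dioxide from a 3-sulfolene to a diene. The drawn reactant has a five-membered ring that holds a sulfone group. Sulfur S3 carries two oxygens and is bonded to C5 and C7. C5 bears a methyl group, C7 is a methylene carbon, and C1 bears the bromophenyl group and a double bond to C9. The carbon chain runs C5, C1, C9, C7 from one sulfur bond to the other. The bonds C5-S3 and C7-S3 break in the same step. C1-C9 drops to a single bond, while C5-C1 and C9-C7 each rise to a double bond. The product side holds a diene with the methyl group on C5 and the bromophenyl group on C1, next to free sulfur dioxide.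

The forecaster reasoned that the secondary carbon C5 would hold the weaker and more polarisable carbon-sulfur bond. At the transition state C5-S3 should stand further stretched than C7-S3 on its primary methylene carbon. The forecaster pictured both distances beyond a normal bonded length, with the two fragments still interacting. The forecaster argued that the bromophenyl group on C1 would conjugate with the forming diene. It reasoned that this delocalisation would lower the barrier below what an unsubstituted ring should need. The forecaster assumed an electronic energy change that would be uphill and a bond stretching that would have come part of its way. It concluded that the transition state should be central.

Energy is the next question. Energies are given in electronic energy at ωB97X-D/def2-TZVP//B3LYP-D3(BJ)/def2-SVP in the gas phase, unless something else is named, and a barrier is counted from the reactant at its lowest located minimum. For the step as drawn the calculation gives a reaction energy of 19.1 kcal/mol in electronic energy between the separate, relaxed molecules of the two sides at ωB97X-D/def2-TZVP//B3LYP-D3(BJ)/def2-SVP in the gas phase. The climb comes out as a 37.6 kcal/mol barrier in electronic energy above the reactant at its lowest located minimum at ωB97X-D/def2-TZVP//B3LYP-D3(BJ)/def2-SVP in the gas phase. The blind forecast of 31.0 kcal/mol for the barrier in electronic energy above the reactant at its lowest located minimum at ωB97X-D/def2-TZVP//B3LYP-D3(BJ)/def2-SVP in the gas phase came out 6.6 kcal/mol too low.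

The geometry of the two carbon-sulfur bonds comes next. The calculation begins from a ring with C5-S3 measuring 1.85 Å at the reactant end of the path and C7-S3 measuring 1.84 Å. On the methyl-bearing side the optimised structure has C5-S3 measuring 2.20 Å at the transition state. The forecast of 2.52 Å for C5-S3 came out 0.32 Å too long. The methylene side shows C7-S3 measuring 2.45 Å. As for this end of the sulfur group, the forecast of 2.36 Å for C7-S3 came out 0.09 Å too short, which counts as a hit. C7-S3 at the transition state, 2.45 Å, is longer than C5-S3, 2.20 Å. The forecast that C5-S3 would stand further stretched than C7-S3 does not hold.

Distances leave open how much bonding remains in each link of the ring. The bond orders are of Wiberg's kind, in the IAO basis and the charges are IAO charges, at B3LYP-D3(BJ)/def2-SVP. The two links to sulfur carry a C5-S3 bond order of 0.41 at the transition state and a C7-S3 bond order of 0.28. The carbon frame of the coming diene carries a C5-C1 bond order of 1.26, a C9-C7 bond order of 1.44 and a C1-C9 bond order of 1.43. The atoms that part company have charges to compare as well. Sulfur has 1.90 e on S3 at the reactant end of the path and 1.50 e on S3 at the transition state. The methyl-bearing carbon has -0.28 e on C5 at the reactant end of the path and -0.19 e on C5 at the transition state. The methylene carbon has -0.44 e on C7 at the reactant end of the path and -0.30 e on C7 at the transition state.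

How far have the bonds come? C5-S3 stands at 47% of its change in bond order, and C7-S3 stands at 63% of its change in bond order. C7-S3 is further along than C5-S3 at the transition state. The path runs in one stage, with a synchronicity of 0.85 at the transition state. The two breaking bonds have made 55% of their change in bond order on average at the transition state. The blind forecast that the transition state would be central holds: this is a central transition state.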